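`CC[C:4]#[N+:7][CH2-:5].CCO[C:6]#[CH:1]>>CCO[C:6]1=[CH:1][CH2:5][N:7]=[C:4]1CC`

`CC[C:4]#[N+:7][CH2-:5].CC(C)[C:6]#[CH:1]>>CC[C:4]1=[N:7][CH2:5][CH:1]=[C:6]1C(C)C`

As drawn, from left to right, either reaction is a 1,3-dipolar cycloaddition of a nitrile ylide to an alkyne.

Same in both reactions: the nitrile ylide, drawn with a negatively charged methylene end at C5, a positive N7 next to it, and C4 triple-bonded to N7 and carrying an ethyl group. Its partner in both is a terminal alkyne, C6 triple-bonded to C1, with a hydrogen on C1. Two bonds form, the same pair in the ethoxy member and the isopropyl member: C4-C6 joins the ethyl-bearing carbon of the ylide to the substituted alkyne carbon, and C5-C1 joins the methylene end to the terminal alkyne carbon. Nothing breaks outright as drawn. C6-C1 is drawn triple in the alkyne and double in the product, and the carbon-nitrogen triple bond of the ylide is drawn double in the product. The one change is the group on C6: an ethoxy group, bound through its oxygen, in the ethoxy member, and an isopropyl group, bound through its central carbon, in the isopropyl member. So the group sits directly on an atom that takes on a new bond. Each product is a five-membered ring of four carbons and one nitrogen. Going round it: C6, C1, C5, N7, C4, and back to C6, with C5 a neutral ring methylene and N7 neutral too.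

One set of geometries, from B3LYP-D3(BJ)/def2-SVP, serves both levels; the kind of energy and the medium stay the same throughout: electronic energy, in the gas phase; for either member a barrier is the height above the separated molecules; at 1.0 kcal/mol or less a gap counts as too close to call. The barriers at B3LYP-D3(BJ)/def2-SVP are 4.5 kcal/mol for the ethoxy member and 5.8 kcal/mol for the isopropyl member; between the two lies a gap of 1.3 kcal/mol, the ethoxy member being the lower. For the ethoxy member the barrier at B3LYP-D3(BJ)/def2-TZVP is 6.2 kcal/mol, for the isopropyl member it is 7.4 kcal/mol; between the two lies a gap of 1.2 kcal/mol, the ethoxy member being the lower. From B3LYP-D3(BJ)/def2-SVP to B3LYP-D3(BJ)/def2-TZVP the ethoxy member's barrier moves by +1.7 kcal/mol and the isopropyl member's by +1.6 kcal/mol: the gap (the isopropyl member's barrier less the ethoxy member's) goes from +1.3 kcal/mol to +1.2 kcal/mol and so moves by 0.1 kcal/mol. Taking the counted pairs of the class together, 164 pairs of 191 reactions, the same change of level moves a barrier by 1.6 kcal/mol in the median and a pair's gap by 0.2 kcal/mol, sizes without sign; eight of ten gaps move by 0.6 kcal/mol or less; among the 113 pairs with a called gap at B3LYP-D3(BJ)/def2-SVP the order is the same at B3LYP-D3(BJ)/def2-TZVP for 101, the other way round for none and too close to call for 12; the count takes in this pair too. When a further pair of the class is taken up, the gap at B3LYP-D3(BJ)/def2-SVP carries over to B3LYP-D3(BJ)/def2-TZVP as it is, within 0.6 kcal/mol in eight cases of ten; the barriers themselves move at least twice as far: 1.6 kcal/mol in the median against 0.2 kcal/mol; these numbers are on the change of level alone, not on how true either level is. The gap of this pair moves by 0.1 kcal/mol, which lies within the 0.6 kcal/mol that covers eight cases of ten; the order of the two holds, with the ethoxy member the lower at B3LYP-D3(BJ)/def2-SVP as at B3LYP-D3(BJ)/def2-TZVP.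

How often such an estimate holds was counted on some computed cases of the class; for further cases it may hold less often.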